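`CC(C)(C)[C:7]1([N+:6](=[O:5])[O-:9])CC[CH2:2]1`

In the reactant, a single ring carbon carries two groups: C7 of the four-membered ring bears both a tert-butyl group and a nitro group, whose nitrogen N6 holds the oxygens O5 and O9. Both ring neighbours of C7 are methylene carbons, and one of them, C2, holds the hydrogen H2 that the drawn step moves. The reaction reads `CC(C)(C)[C:7]1([N+:6](=[O:5])[O-:9])CC[CH2:2]1>>CC(C)(C)[C:7]1=[CH:2]CC1.[N:6](=[O:5])[OH:9]`. The step drawn here, read from left to right, is a five-centre loss of nitrous acid from a nitroalkane. Comparing the two sides, the H2-O9 bond forms, while the H2-C2 bond and the C7-N6 bond break. The C2-C7 bond rises to a double bond. The four-membered ring survives, with the tert-butyl group still on C7, and nitrous acid departs with N6, O5, O9 and H2.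

Two questions stay open: how high does the saddle point of this change stand, and how far does that number differ from level to level? The saddle point and the minima on both sides were optimised at B3LYP-D3(BJ)/def2-SVP in the gas phase, and each other level is a single point on those geometries. Unless the sentence names something else, read every energy as electronic energy at B3LYP-D3(BJ)/def2-SVP in the gas phase and every barrier as measured from the reactant at its lowest located minimum. For the saddle point of this step, the calculation finds a barrier of 44.4 kcal/mol in electronic energy above the reactant at its lowest located minimum at B3LYP-D3(BJ)/def2-SVP in the gas phase. The first single point yields a barrier of 48.4 kcal/mol in electronic energy above the reactant at its lowest located minimum at M06-2X/def2-TZVP//B3LYP-D3(BJ)/def2-SVP in the gas phase. The second single point yields a barrier of 46.8 kcal/mol in electronic energy above the reactant at its lowest located minimum at ωB97X-D/def2-TZVP//B3LYP-D3(BJ)/def2-SVP in the gas phase.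

What separates the two sides of the step once the alkene and nitrous acid stand apart? The optimised structures give a reaction energy of 30.4 kcal/mol in electronic energy between the separate, relaxed molecules of the two sides at B3LYP-D3(BJ)/def2-SVP in the gas phase. The first single point yields a reaction energy of 24.9 kcal/mol in electronic energy between the separate, relaxed molecules of the two sides at M06-2X/def2-TZVP//B3LYP-D3(BJ)/def2-SVP in the gas phase. The second yields a reaction energy of 25.7 kcal/mol in electronic energy between the separate, relaxed molecules of the two sides at ωB97X-D/def2-TZVP//B3LYP-D3(BJ)/def2-SVP in the gas phase.

How far does each single-point barrier stand from the barrier at the level of the geometry? In electronic energy in the gas phase, the change from B3LYP-D3(BJ)/def2-SVP to M06-2X/def2-TZVP//B3LYP-D3(BJ)/def2-SVP raises the barrier, counted from the reactant at its lowest located minimum, by 4.0 kcal/mol. In electronic energy in the gas phase, the change from B3LYP-D3(BJ)/def2-SVP to ωB97X-D/def2-TZVP//B3LYP-D3(BJ)/def2-SVP raises the barrier, counted from the reactant at its lowest located minimum, by 2.4 kcal/mol.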